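`O=c1[nH][n:8][cH:3][nH]1`

Which bonds have to be made and broken, among N8, C3 and H3, in `O=c1[nH][n:8][cH:3][nH]1>>O=c1[nH][nH:8][c-:3][nH+]1`? The class of this step gathers steps that start from one molecule, drawn from two public data sets and recomputed alike, in each of which, as here, a hydrogen-nitrogen bond forms and a carbon-hydrogen bond breaks. For the class it counts which bonds change and which of them share an atom, nothing else in the molecule; no member has more than 9 non-hydrogen atoms.

N8-H3 has to form and C3-H3 has to break, and you can see that these two bonds share the atom H3. What is the reactant? It is a five-membered ring of two carbons and three nitrogens. Walk round it: a carbonyl carbon with its oxygen outside the ring, a nitrogen carrying a hydrogen, then N8, then C3, then a second nitrogen carrying a hydrogen, which is bonded to the carbonyl carbon. What sits at the reacting atoms? N8 has two ring neighbours, C3 and a nitrogen carrying a hydrogen, and bears no hydrogen of its own. C3 has N8 and a nitrogen carrying a hydrogen as ring neighbours, and H3 is the one hydrogen it bears. N8 and C3 are directly bonded, and H3 passes between these two neighbours. And what is new in the product? N8 now bears the former H3, C3 bears no hydrogen and a formal negative charge, and the ring nitrogen next to C3 bears a formal positive charge.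

Both barriers are electronic energies in the gas phase, counted from the minimum at the reactant end of the path, on geometries from B3LYP-D3(BJ)/def2-SVP. At B3LYP-D3(BJ)/def2-SVP this step's barrier is 68.4 kcal/mol, at ωB97M-V/def2-TZVP 66.0 kcal/mol: a move by -2.4 kcal/mol. Over 223 steps of the class, computed alike, that change has a median of -0.8 kcal/mol; its middle eight tenths run from -2.2 kcal/mol to +1.9 kcal/mol: this step lies under the lower end of that span. The class moves by -0.8 kcal/mol in the median, by less than its allowance; on a single step the median may help or not; for a next step computed alike expect the barrier at ωB97M-V/def2-TZVP within 2.7 kcal/mol of its barrier at B3LYP-D3(BJ)/def2-SVP plus the class's median: it held in eight of ten or more of these steps. With nothing added this step's barriers at B3LYP-D3(BJ)/def2-SVP and at ωB97M-V/def2-TZVP lie 2.4 kcal/mol apart; with the median added the sum reads 67.6 kcal/mol and misses by 1.6 kcal/mol: within the allowance; that allowance is the span's longer side from the median: a step can lie beyond the end nearer the median and within the allowance. The 223 steps counted include this step.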